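Notes on this step. All the forecaster had were the drawn structures and the list of changing bonds; it had no number from the calculation. The step with its labels: `O=C(O)C[c:8]1[cH:4]n2nc(-c3cccc(Cl)c3)ccc2[n:2]1.[CH3:3]>>O=C(O)C[C:8]1[C@H:4]([CH3:3])N2N=C(c3cccc(Cl)c3)C=CC2=[N:2]1`. The step is an attack of a small carbon radical at a carbon of a five-membered aromatic ring.

Reading the drawing: C3 is the methyl carbon. C4 carries a hydrogen in the five-membered ring and is bonded to C8 and to the bridgehead nitrogen. C8 bears the carboxymethyl group and is bonded to N2. One bond forms, C4-C3. In the product as drawn, C4 carries both hydrogen and methyl, and C8 is the radical centre.

The forecaster reasoned that the unpaired electron would move to C8 on addition at C4. It expected that radical to delocalize through the neighbouring carbon-nitrogen double bond. The forecaster judged the five-membered ring to be the less strongly aromatic part of the bicycle, probably mistakenly, since in this ring system the six-membered ring is usually the less aromatic one. It expected a strong new carbon-carbon sigma bond and a clearly exothermic step. Polar effects should be modest with a nearly neutral methyl radical. The delocalization should lower the electronic barrier somewhat compared with addition to benzene. Joining two separate species should add a further free-energy cost from lost translation and rotation. The forecaster added that cost to its electronic estimate. An exothermic step should have an early transition state. The forming C4-C3 bond should remain long there.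

Now the calculation. Values are gas-phase free energy (Grimme's treatment of low modes, 1 atm and 298 K), measured from the separated molecules. The origin of structures and energies is the neural network potential OrbMol v2.

Methyl addition at C4 has a barrier that comes to 15.8 kcal/mol. The blind guess of 15.0 kcal/mol for the barrier lies 0.8 kcal/mol under the calculated value. For the step as a whole, the computation returns a reaction energy that comes to -14.0 kcal/mol between the separated, relaxed molecules of the two sides. The path was traced from a single initial conformer.

The two ring bonds at C8 are next. Side by side, the three pictures have a C8-C4 separation of 1.37 Å at the path's start, C8-C4 at 1.40 Å in the transition state and C8-C4 at 1.51 Å at the product end of the path. The same three pictures have C8-N2 at 1.37 Å at the path's start, C8-N2 at 1.35 Å at the saddle and C8-N2 at 1.29 Å at the path's end.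

Then the bond that forms. On the right-hand side sits C4-C3 at 1.52 Å at the end of the path. The computed structure one picture back has a C4-C3 distance of 2.23 Å at the saddle. The guess of 2.30 Å for C4-C3 is 0.07 Å longer than the calculated value. The potential was fitted to ωB97M-V/def2-TZVPD. To match DFT on steps of this kind, the energy of the separated reactants was raised by four tenths of a kcal/mol.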